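The bonds of this reaction change in a ring of five reacting atoms at the saddle point, and the reaction as drawn is `C=C/[CH:2]=[N+:6](/C)[O-:7].CN(C)C(=O)[C:3]#[N:8]>>C=C[C@@H:2]1[N:6](C)[O:7][C:3](C(=O)N(C)C)=[N:8]1`. As drawn, from left to right, this step is a 1,3-dipolar cycloaddition of a nitrone to a nitrile.

What does the nitrone bring to the reaction? It brings three atoms in a row: C2, N6 and O7. C2 is joined to N6 by a double bond and carries one hydrogen and a vinyl group, whose two carbons stand outside the reacting atoms. N6 carries a methyl group and the formal positive charge. O7 is joined to N6 by a single bond, bears nothing else and carries the formal negative charge.

What does the nitrile bring? It brings two atoms, C3 and N8, joined by a triple bond. N8 is a terminal atom with no other substituent. C3 carries a dimethylamide group through its carbonyl carbon, and the whole of that group stands outside the reacting atoms.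

Which new bonds form? There are two. C2-N8 forms between the carbon end of the nitrone and the nitrogen of the nitrile. O7-C3 forms between the oxygen end of the nitrone and the carbon of the nitrile.

What happens to the bonds already present? C2-N6 drops to a single bond. N8-C3, a triple bond as drawn in the nitrile, is a double bond as drawn in the product. N6-O7 is drawn as a single bond on both sides.

What is new in the product? It holds a five-membered ring of C2, N6, O7, C3 and N8, and it has no formal charges. C2 now bears a hydrogen, the vinyl group, N6 and N8.

Counted from the separated molecules; in this class two molecules meet at the saddle point; all at B3LYP-D3(BJ)/def2-SVP in the gas phase, the geometries and harmonic frequencies too. Vibrations keep half a quantum each even at absolute zero: the zero-point energy; its change on the way to the saddle point goes into the barrier. In electronic energy 11.1 kcal/mol, with zero-point energy 12.2 kcal/mol: this reaction's correction comes to +1.1 kcal/mol. 49 reactions counted for the class: a median correction of +1.5 kcal/mol, four in five between +1.1 kcal/mol and +1.7 kcal/mol. What to try on a further reaction of the class: add 1.5 kcal/mol, allow a margin of 0.4 kcal/mol; at least four cases in five stayed inside that. Here: 11.1 kcal/mol plus 1.5 kcal/mol makes 12.6 kcal/mol, against 12.2 kcal/mol computed: 0.4 kcal/mol apart, inside the margin.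

How often such an estimate holds was counted on some computed cases of the class; for further cases it may hold less often.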